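The bonds to be made and broken in `C/[N:2]=[CH:7]/[C:1](C(F)(F)F)=[N+:3]=[N-:6]>>C[n:2]1[cH:7][c:1](C(F)(F)F)[n:3][n:6]1` come to a single new one, N2-N6, between the imine nitrogen and the terminal diazo nitrogen. The step drawn here, read from left to right, is a ring closure of an alpha-diazoimine to a 1,2,3-triazole. The reactant is an open chain. Its N2 carries a methyl group and is joined by a double bond to C7, a carbon bearing one hydrogen. C7 is bonded in turn to C1, which bears the trifluoromethyl group and the diazo unit. In that unit C1 is doubly bonded to N3 and N3 is doubly bonded to N6; N3 carries the formal positive charge and N6 the formal negative charge. The two atoms to be joined stand at the ends of the five-atom run N2, C7, C1, N3, N6. In the product a five-membered ring of these atoms is closed by the new bond N2-N6, and the formal charges are gone. In a Kekulé drawing, N2-C7 and C1-N3 drop to single bonds and C7-C1 rises to a double bond. N2 now bears its methyl group and the ring neighbours C7 and N6, and N6, formerly terminal, has N3 and N2 as neighbours. The geometries come from B3LYP-D3(BJ)/def2-SVP; the barriers, electronic energies in the gas phase, count from the reactant at its lowest located minimum. The barrier of this step: 6.7 kcal/mol at B3LYP/def2-SVP; 6.3 kcal/mol at B3LYP-D3(BJ)/def2-SVP; the move, -0.4 kcal/mol. Over 80 steps of the class, computed alike, that change has a median of -0.6 kcal/mol; its middle eight tenths run from -1.1 kcal/mol to +0.1 kcal/mol: this step lies inside that span. The class's median move, -0.6 kcal/mol, is smaller than the allowance, so it is the allowance that counts; what carries over to a next step computed alike is the barrier at B3LYP/def2-SVP plus the class's median, with an allowance of 0.7 kcal/mol, as an estimate of the barrier at B3LYP-D3(BJ)/def2-SVP: in the class itself that held for eight of ten or more of the steps. Left as it stands, this step's 6.7 kcal/mol at B3LYP/def2-SVP lies 0.4 kcal/mol from its barrier at B3LYP-D3(BJ)/def2-SVP; the class's median added gives a sum of 6.1 kcal/mol, 0.2 kcal/mol away: within the allowance. This step is itself among the 80 steps counted.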